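`c1c[cH:6][c:4]([c:1]([F:10])c1)-[c:7]1[c:3]2c(c(cc[n:8]2)-c2ccc(F)cc2F)cc[n+:5]1[O-:2]`

I start with the rings. A pyridine ring holding N5 shares an edge with a pyridine ring holding N8. A difluorophenyl ring hangs from the N8 ring by a single bond. A fluorophenyl ring hangs from C7 by another single bond. I draw it once: `c1c[cH:6][c:4]([c:1]([F:10])c1)-[c:7]1[c:3]2c(c(cc[n:8]2)-c2ccc(F)cc2F)cc[n+:5]1[O-:2]`.

My eye goes to C7-C4, the link between the fused rings and the fluorophenyl ring. I hold the fused rings still in my mind and let the fluorophenyl ring swing. The motion is a turn about the bond that joins two aromatic rings, through the flat form. I need a place to take shapes and energies from. The geometries and energies stem from a neural network potential, OrbMol v2. Now I read the neighbours. C7 sits between N5 and C3, and C4 sits between C1 and C6. around C7-C4, C3 belongs to a fused ring, N5 bears an N-oxide oxygen, C6 bears a hydrogen and C1 bears a fluorine.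

The drawing leaves things open. Which atoms pass each other on the way through? How far does the swing go? How tight does the passage get? Does the axle stretch, and does the angle at C4 open? What does the climb cost?

I walk the shape from start to end. In the flat form N5 lines up with C6, and C3 with C1. At the transition state the twist about C7-C4 comes to 9°; it is about 60° before the turn and about 60° after the turn. The torsion angle N5-C7-C4-C1 measures 176° at the transition state. Then I turn to the contacts. At the transition state, where N5 meets C6, O2···H6 is down to 1.88 Å. Where C3 passes C1, the nearest approach is N8···F10 at 2.44 Å. Then I look at the axle and its angle. At the transition state C7-C4 reads 1.50 Å; it is 1.48 Å before the turn and 1.48 Å after the turn. Before the turn the angle C7-C4-C1 is 121°, at the transition state 129°, after the turn 121°.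

The potential was trained to match ωB97M-V with def2-TZVPD. With the shape in hand, I go to the energies. Gas-phase electronic energy is meant, measured from the starting minimum, save where noted. I read a climb of 22.0 kcal/mol in electronic energy to the saddle point, and I set beside it 22.5 kcal/mol as the free energy of activation at 298 K (low modes after Grimme). The path was traced from one starting conformer. The end lies at 0.2 kcal/mol in electronic energy against the start, which counts as level. In free energy at 298 K, end minus start is 0.2 kcal/mol. The passage with N5 facing C1 was not computed.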